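`[H]/N=[CH:9]/[C:6](C)(C)[C:8](=[O:4])[NH2:1]`

N1-C9, C6-C9 and C8-N1 are the bonds to be made and broken in `[H]/N=[CH:9]/[C:6](C)(C)[C:8](=[O:4])[NH2:1]>>C[C:6](C)=[C:8]=[O:4].[H]/N=[CH:9]/[NH2:1]`. The class of this step gathers steps that start from one molecule, drawn from two public data sets and recomputed alike, in each of which, as here, a carbon-nitrogen bond forms, a carbon-carbon bond breaks, a carbon-nitrogen bond breaks and a carbon-carbon single bond becomes a double bond. The class takes in which changing bonds share an atom and leaves out all else in a structure; in size the members go up to 10 non-hydrogen atoms. The reactant `[H]/N=[CH:9]/[C:6](C)(C)[C:8]([NH2:1])=[O:4]` is a single open-chain molecule built on the three-carbon sequence C9, C6, C8. At its centre, C6 is a quaternary carbon: it carries two methyl groups, C8 and C9, and no hydrogen. C8 is the carbonyl carbon of a primary amide, double-bonded to O4 and single-bonded to N1, and N1 bears two hydrogens. C9 is an imine carbon: it bears one hydrogen and a double bond to an unlabelled nitrogen, which bears one hydrogen of its own. In the step, N1-C9 forms, a new bond from the amide nitrogen to the imine carbon. C6-C9 breaks, C8-N1 breaks, and C6-C8 rises to a double bond. At the saddle point, four of the five labelled atoms form a ring, and the other labelled atom lies outside it. One product is dimethylketene `C[C:6](C)=[C:8]=[O:4]`, in which C8 now bears two double bonds, to C6 and to O4. The other is formamidine `[H]/N=[CH:9]/[NH2:1]`, in which C9 now bears N1 where C6 stood. Counted from the minimum at the reactant end of the path: electronic energies, gas phase, geometries from B3LYP-D3(BJ)/def2-SVP throughout. 76.0 kcal/mol at B3LYP/def2-SVP, 76.1 kcal/mol at B3LYP-D3(BJ)/def2-SVP: this step's barrier moves by +0.1 kcal/mol between the two. Among the 419 steps of its class computed alike the median move is -0.5 kcal/mol; between -1.5 kcal/mol and +0.1 kcal/mol lie eight of ten: this step lies at the upper edge of that span. -0.5 kcal/mol: so small is the class's median move between B3LYP/def2-SVP and B3LYP-D3(BJ)/def2-SVP; for a next step of this class computed alike the allowance is what matters, 1.0 kcal/mol around the barrier at B3LYP/def2-SVP with the median added; eight of ten or more of the counted steps lay inside. 0.1 kcal/mol is this step's miss with nothing added, 0.6 kcal/mol its miss with the median added (76.0 kcal/mol gives 75.5 kcal/mol, against 76.1 kcal/mol at B3LYP-D3(BJ)/def2-SVP); the second is within the allowance; for this one step adding the median widens the miss. This step is itself among the 419 steps counted.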